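A forecaster approaching this case sees the drawn structures, the bonds that change, the level of theory and the medium, and it sees no number from any calculation. The reaction as drawn is `CC[C@H:1](C=O)[CH2:4][O:8][C:7](SC)=[S:6]>>CC[C:1](C=O)=[CH2:4].CS[C:7](=[O:8])[SH:6]`. The step drawn here, read from left to right, is a Chugaev elimination. In the reactant, C1 carries H1, an ethyl group, an aldehyde group and the methylene carbon C4. C4 is bonded to O8, and O8 to C7, which bears the doubly bonded S6 and a second sulfur with a methyl group. Read off the drawing, H1-S6 forms and both H1-C1 and C4-O8 break. C1-C4 rises to a double bond, O8-C7 rises to a double bond, and C7-S6 drops to a single bond.

The forecaster reasoned that S6 would pull H1 off C1 as an internal base and that C4-O8 would break in the same movement. The forecaster argued that the cost should come from weakening a strong carbon-hydrogen bond and a carbon-oxygen bond at once, with a sulfur that would be a weak acceptor of hydrogen. It reasoned that the aldehyde group on C1 should make H1 easier to remove, since negative character developing at C1 could spread into the carbonyl. The forecaster expected the developing conjugation and the ethyl group to bring the barrier below that of a plain alkyl analogue. For the geometry, the forecaster expected C4-O8 to be stretched but still present at the transition state. H1 should be roughly midway in its transfer, with H1-S6 somewhat longer than a finished bond. The forecaster reasoned that bond breaking and forming should be balanced and that the transition state should be central.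

With the structures in hand, the energies can be taken up. Here the level is PBE0-D3(BJ)/def2-TZVP//B3LYP-D3(BJ)/def2-SVP in the gas phase, energies are told in electronic energy and a barrier is measured from the reactant at its lowest located minimum, save where something else is named. The calculation gives a 35.1 kcal/mol barrier above the reactant at its lowest located minimum, in electronic energy at PBE0-D3(BJ)/def2-TZVP//B3LYP-D3(BJ)/def2-SVP in the gas phase. The blind forecast of 37.0 kcal/mol for the barrier in electronic energy above the reactant at its lowest located minimum at PBE0-D3(BJ)/def2-TZVP//B3LYP-D3(BJ)/def2-SVP in the gas phase was 1.9 kcal/mol too high, which counts as a hit. For the step as a whole, the computed value is a reaction energy of 7.8 kcal/mol between the separate, relaxed molecules of the two sides, in electronic energy at PBE0-D3(BJ)/def2-TZVP//B3LYP-D3(BJ)/def2-SVP in the gas phase.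

Next comes the path itself. The path has a single stage. The reacting atoms form a ring of six atoms at the transition state, and its shape is s-cis, with the oxygen of the carbonyl group on C1 on the same side of its bond to C1 as the forming double bond C1-C4. The migrating hydrogen starts with an H1-C1 distance of 1.11 Å at the reactant end of the path and reaches an H1-C1 distance of 1.33 Å at the transition state. On the sulfur side, the finished bond has an H1-S6 distance of 1.35 Å at the product end of the path, and the optimised saddle point has an H1-S6 distance of 1.68 Å at the transition state. The forecast of 1.72 Å for H1-S6 was 0.04 Å too long, which counts as a hit. The carbon-oxygen bond begins with a C4-O8 distance of 1.44 Å at the reactant end of the path and arrives at a C4-O8 distance of 1.93 Å at the transition state. The forecast of 1.98 Å for C4-O8 was 0.05 Å too long, which counts as a hit.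

Distances can be complemented by the electronic description. Bond orders are Wiberg bond orders in the IAO basis and charges are IAO charges, at B3LYP-D3(BJ)/def2-SVP. Along the path H1-C1 and H1-S6 change together. The saddle point carries H1-S6 with a bond order of 0.43 at the transition state and H1-C1 with a bond order of 0.45, alongside C4-O8 with a bond order of 0.41. The bond order of H1-C1 at the transition state, 0.45, and that of C4-O8, 0.41, are about the same. The remaining ring bonds appear as C1-C4 with a bond order of 1.27 at the transition state, O8-C7 with a bond order of 1.49 and C7-S6 with a bond order of 1.28. Of the ring atoms, the oxygen has O8 with a charge of -0.29 e at the reactant end of the path and O8 with a charge of -0.38 e at the transition state. The sulfur end has S6 with a charge of -0.20 e at the reactant end of the path and S6 with a charge of -0.14 e at the transition state.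

There remains the question of position along the path. H1-S6 has covered 44% of the way to its product bond order, H1-C1 has covered 50% of the way to its product bond order and C4-O8 has covered 54% of the way to its product bond order. On average the three forming and breaking bonds stand at 49% of their change in bond order, with a synchronicity of 0.95 at the transition state. The blind forecast that the transition state would be central holds: the transition state is central.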